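Which of the two ring products of this sulfonyl diene and this cyano alkyne has the lower barrier, and how do the two transition states compare?

Let us begin with what the drawings tell us. The diene is `O=S(=O)(c1ccccc1)[C:1]([CH:3]=[CH2:2])=[CH2:8]`. C1 carries the phenylsulfonyl group and is bonded to the methylene end C8 and to C3, and C3 is bonded to the second methylene end, C2. The alkyne is `N#C[C:4]#[CH:7]`. C4 carries the cyano group, and C7 carries a single hydrogen.

The two ends of the alkyne can meet the two ends of the diene in two ways. The meta path is `O=S(=O)(c1ccccc1)[C:1]([CH:3]=[CH2:2])=[CH2:8].N#C[C:4]#[CH:7]>>N#C[C:4]1=[CH:7][CH2:2][CH:3]=[C:1](S(=O)(=O)c2ccccc2)[CH2:8]1`: C2-C7 and C8-C4 form. Its product is `N#C[C:4]1=[CH:7][CH2:2][CH:3]=[C:1](S(=O)(=O)c2ccccc2)[CH2:8]1`, where C1 and C4 are both attached to C8. The para path is `O=S(=O)(c1ccccc1)[C:1]([CH:3]=[CH2:2])=[CH2:8].N#C[C:4]#[CH:7]>>N#C[C:4]1=[CH:7][CH2:8][C:1](S(=O)(=O)c2ccccc2)=[CH:3][CH2:2]1`: C2-C4 and C8-C7 form. Its product is `N#C[C:4]1=[CH:7][CH2:8][C:1](S(=O)(=O)c2ccccc2)=[CH:3][CH2:2]1`, where C1 and C4 stand opposite each other on the six-membered ring. On both paths C3-C1 rises to a double bond, while C2-C3 and C1-C8 drop to single bonds. C7-C4, drawn triple in the alkyne, is drawn double in both products.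

The forecaster reasoned that the cyano group would polarise the alkyne and make C7 its electrophilic end. It reasoned that the sulfonyl group on C1 would make the neighbouring C8 the more reactive end of the diene. The meta path would join C8 to C4, and the forecaster judged that C4 would be the less electrophilic end. The forecaster expected that joining C8 to C7 would give the para path the lower barrier.

Now for the energies: unless something else is named, barriers are counted from the separated molecules and given in electronic energy, in the gas phase, at ωB97M-V/def2-TZVP//B3LYP-D3(BJ)/def2-SVP. The blind forecast that the para path would have the lower barrier does not hold: the barrier in electronic energy above the separated molecules at ωB97M-V/def2-TZVP//B3LYP-D3(BJ)/def2-SVP in the gas phase on the meta path, 16.3 kcal/mol, and that on the para path, 16.3 kcal/mol, are about the same.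

One convention helps as we follow each path: the bond orders are of Wiberg's kind, in the IAO basis, at B3LYP-D3(BJ)/def2-SVP. Take the meta path. Its saddle point has lengths of 2.17 Å for C2-C7 and 2.48 Å for C8-C4 at the meta transition state. The two forming bonds have made 27% of their change in bond order on average.

Now for the para path. Here the optimised structure has lengths of 2.57 Å for C2-C4 and 2.10 Å for C8-C7 at the para transition state. The two forming bonds have made 28% of their change in bond order on average. At the para transition state, C8-C7 is further along than C2-C4.

With both saddle points in view, we can set the two paths next to each other: the barrier in electronic energy above the separated molecules at ωB97M-V/def2-TZVP//B3LYP-D3(BJ)/def2-SVP in the gas phase of the para path and that of the meta path lie 0.0 kcal/mol apart, which counts as about the same. The para path and the meta path lie too close to name a winner.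

Where do the saddle points sit along their paths? The transition state is early in both paths. And how evenly do the two new bonds form on each path? The synchronicity at the meta transition state, 0.77, is larger than that at the para transition state, 0.67.

The products come next, and the reaction energy in electronic energy between the separate, relaxed molecules of the two sides at ωB97M-V/def2-TZVP//B3LYP-D3(BJ)/def2-SVP in the gas phase on the meta path, -72.0 kcal/mol, and that on the para path, -72.1 kcal/mol, are about the same. One last pair of barriers remains: the barrier in electronic energy above the separated molecules at B3LYP-D3(BJ)/def2-SVP in the gas phase on the meta path, 10.7 kcal/mol, and that on the para path, 10.3 kcal/mol, are about the same.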